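The forecaster pictured the two partners closing a ring in a single event, with two partial bonds at the saddle point. The reaction is `C=CC[N+:2](=[CH2:3])[O-:9].C[C:7]#[CH:6]>>C=CC[N:2]1[CH2:3][CH:6]=[C:7](C)[O:9]1`, and partner A is `C=CC[N+:2](=[CH2:3])[O-:9]`, which bears N2, C3 and O9, and partner B is `[CH:6]#[C:7]C`, which bears C6 and C7. As drawn, C3-C6 forms and O9-C7 forms, and the product `C=CCN1CC=C(C)O1` holds a ring of five atoms with the allyl group still on nitrogen and the methyl group on the ring carbon next to oxygen.

The forecaster mistook the carbon end of the three-atom unit for its more nucleophilic terminus, which in a nitrone such as this is the oxygen. From that premise it reasoned that the carbon end would push the carbon-carbon bond on, so that this distance should be the shorter of the two at the saddle point. The oxygen end was thought to be the more electronegative and, by the same mistake, the less donating one, and the methyl group on its target carbon was expected to hold that contact back further. The carbon-oxygen distance should therefore be noticeably longer. For the barrier, the forecaster judged the orbital matching of an unsubstituted carbon terminus with a small alkyne of no electronic bias to be ordinary for this class. It reasoned that the electronic climb would be increased by vibrational and entropic terms, since the freedom of motion of the complex should be given up at the saddle point. Finally, the forecaster argued that trading pi bonds for two sigma bonds should release much free energy, so that the saddle point would come early, with both new bonds still long.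

The geometry comes first. The optimised saddle point has a single imaginary frequency of 428i cm-1, and its reacting atoms form a ring of five atoms. On the carbon side it shows a C3-C6 distance of 2.18 Å at the transition state; the forecast of 2.20 Å for C3-C6 was 0.02 Å too long, which counts as a hit. The distance to be reached by this bond is given by a C3-C6 distance of 1.51 Å at the product end of the path. On the oxygen side the same structure has an O9-C7 distance of 2.19 Å at the transition state. For this contact, the forecast of 2.38 Å for O9-C7 was 0.19 Å too long. Its own end point is an O9-C7 distance of 1.37 Å at the product end of the path.

The next question is how far the electrons have moved at these distances. A convention is needed here: the charges are IAO charges and the bond orders are of Wiberg's kind, in the IAO basis, at B3LYP-D3(BJ)/def2-SVP. By that count C3-C6 has covered 34% of the way to its product bond order at the transition state, and O9-C7 has covered 26% of the way to its product bond order. The motion along the reaction coordinate can be divided between the two contacts as well: of the stretching of the two forming bonds in the imaginary mode, C3-C6 makes up 65%. Over both bonds, on average the two forming bonds stand at 30% of their change in bond order at the transition state. The alkyne bond is found as C6-C7 with a bond order of 2.51. Concerning the place of the saddle point on the path, the blind forecast that the transition state would be early holds: this is an early transition state.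

What remains is the energy. The convention for it: unless something else is named, an energy here is a free energy (low modes after Grimme, 1 atm) at ωB97M-V/def2-TZVP on geometries from B3LYP-D3(BJ)/def2-SVP in the gas phase, and a barrier is counted from the complex of the two partners. The ring closure itself comes with a -42.4 kcal/mol reaction energy in free energy (low modes after Grimme, 1 atm) between the minima at the two ends of the path at ωB97M-V/def2-TZVP//B3LYP-D3(BJ)/def2-SVP in the gas phase. A split into the contributions of the two partners is available, in which the 12.4 kcal/mol of electronic energy to distort partner A, the 9.3 kcal/mol of electronic energy to distort partner B and the electronic interaction energy of -14.0 kcal/mol between them add up to the barrier of 7.7 kcal/mol in electronic energy above the separated molecules at B3LYP-D3(BJ)/def2-SVP in the gas phase. For the passage over the saddle point the calculation arrives at an 18.7 kcal/mol barrier in free energy (low modes after Grimme, 1 atm) above the complex of the two partners at ωB97M-V/def2-TZVP//B3LYP-D3(BJ)/def2-SVP in the gas phase. The blind forecast of 22.0 kcal/mol for the barrier in free energy (low modes after Grimme, 1 atm) above the complex of the two partners at ωB97M-V/def2-TZVP//B3LYP-D3(BJ)/def2-SVP in the gas phase was 3.3 kcal/mol too high.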